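The forecaster could see the structures, the bonds that change, the level and the medium. It could see no number of the calculation. The step as drawn is this: `CO[C:6]([O:9][C@@H:1](c1ccc(F)cc1)[CH:2]=[CH2:7])=[CH2:8]>>CO[C:6](=[O:9])[CH2:8][CH2:7]/[CH:2]=[CH:1]/c1ccc(F)cc1`.

What can be read off that drawing? In the reactant O9 links C1 to C6. C6 also carries a methoxy group and the methylene end C8. C1 carries the fluorophenyl ring and C2, and C2 is double-bonded to the other methylene end, C7. In the step C8-C7 forms and O9-C1 breaks. C6-O9 rises to a double bond and C1-C2 rises to a double bond. C8-C6 drops to a single bond and C2-C7 drops to a single bond. The product is an ester whose chain runs from C6 through C8, C7 and C2 to C1, which bears the fluorophenyl ring.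

As drawn, from left to right, this step is a Claisen-type [3,3]-sigmatropic rearrangement of an allyl vinyl or allyl aryl ether, sulfide or amine.

What should such a step cost, and what should its saddle point look like? The forecaster reasoned that the methoxy group on C6 would donate into the developing carbonyl and would lower the barrier. It argued that the fluorophenyl group would stabilise the partial positive charge growing on C1 as the carbon-oxygen bond stretches. The forecaster expected these two effects to leave the breaking bond already long and the forming bond still extended. The forecaster concluded that the barrier would lie below that of the parent system. It guessed one figure for that barrier and one length for each of the two bonds, and it judged that the transition state would be central.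

What does the saddle point look like in the calculation? The reacting atoms form a ring of six atoms there, in a chair.

How long is the forming bond? The new bond ends up as C8-C7 at 1.54 Å at the product end of the path, and the optimised saddle point has C8-C7 at 2.64 Å at the transition state. The forecast of 2.35 Å for C8-C7 proved 0.29 Å too short.

And the breaking bond? The computed path has O9-C1 at 1.44 Å at the reactant end of the path and then O9-C1 at 1.88 Å at the transition state. The forecast of 2.15 Å for O9-C1 proved 0.27 Å too long.

How high is the barrier? Energies are given in electronic energy at B3LYP-D3(BJ)/def2-SVP in the gas phase and a barrier is counted from the reactant at its lowest located minimum, unless something else is named. One re-evaluation of the same structures gives a barrier of 22.8 kcal/mol above the reactant at its lowest located minimum, in electronic energy at ωB97M-V/def2-TZVP//B3LYP-D3(BJ)/def2-SVP in the gas phase. A second gives a barrier of 22.3 kcal/mol above the reactant at its lowest located minimum, in electronic energy at ωB97X-D/def2-TZVP//B3LYP-D3(BJ)/def2-SVP in the gas phase. A third gives a barrier of 24.4 kcal/mol above the reactant at its lowest located minimum, in electronic energy at ωB97X-D/def2-SVP//B3LYP-D3(BJ)/def2-SVP in the gas phase. On the surface where the structures were optimised, the step has a barrier of 17.5 kcal/mol above the reactant at its lowest located minimum, in electronic energy at B3LYP-D3(BJ)/def2-SVP in the gas phase. The blind forecast of 24.0 kcal/mol for the barrier in electronic energy above the reactant at its lowest located minimum at B3LYP-D3(BJ)/def2-SVP in the gas phase proved 6.5 kcal/mol too high.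

What lies between the two ends of the step? The calculation gives a -38.7 kcal/mol reaction energy between the reactant and the product, each at its lowest located minimum, in electronic energy at B3LYP-D3(BJ)/def2-SVP in the gas phase.

What moves at the saddle point? The structure has a single imaginary frequency of 391i cm-1. In that mode, C8-C7 makes up 28% of the stretching of the two forming and breaking bonds in the imaginary mode, and O9-C1 makes up 72% of the stretching of the two forming and breaking bonds in the imaginary mode.

How far have the bonds come? By bond order is meant the Wiberg bond order in the IAO basis, by charge the IAO charge. The saddle point has a C8-C7 bond order of 0.19 at the transition state and an O9-C1 bond order of 0.46. The bonds drawn double in the reactant show a C8-C6 bond order of 1.54 and a C2-C7 bond order of 1.69. Next come a C6-O9 bond order of 1.30 and a C1-C2 bond order of 1.24. C8-C7 has covered 19% of the way to its product bond order. O9-C1 has covered 49% of the way to its product bond order. O9-C1 is further along than C8-C7 at the transition state.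

Where does the transition state stand as a whole? On average the two forming and breaking bonds stand at 34% of their change in bond order at the transition state, with a synchronicity of 0.55 at the transition state. The blind forecast that the transition state would be central does not hold: this is an early transition state.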